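`FC(F)(F)[C:1]#[N+:9][O-:2].CO/[CH:6]=[CH:5]\C>>CO[C@@H:6]1[O:2][N:9]=[C:1](C(F)(F)F)[C@@H:5]1C`

`FC(F)(F)[C:1]#[N+:9][O-:2].C/[CH:5]=[CH:6]\Cl>>C[C@@H:5]1[C:1](C(F)(F)F)=[N:9][O:2][C@@H:6]1Cl`

The pair shown is made of two reactions of a single class: from left to right as drawn, a 1,3-dipolar cycloaddition of a nitrile oxide to an alkene each time.

Both the methoxy member and the chloro member have the same nitrile oxide on the left-hand side, `FC(F)(F)[C:1]#[N+:9][O-:2]`: C1 carries the trifluoromethyl group and is triply bonded to N9, and N9 is bonded to O2, with a formal positive charge on N9 and a formal negative charge on O2. Its partner on that side is an alkene with a C5-C6 double bond and a methyl group on C5: `CO/[CH:6]=[CH:5]\C` in the methoxy member, `C/[CH:5]=[CH:6]\Cl` in the chloro member. The right-hand side of each reaction is a single molecule, `CO[C@@H:6]1[O:2][N:9]=[C:1](C(F)(F)F)[C@@H:5]1C` for the methoxy member and `C[C@@H:5]1[C:1](C(F)(F)F)=[N:9][O:2][C@@H:6]1Cl` for the chloro member. It has two bonds that the left-hand side lacks, C1-C5 and O2-C6, and these close a five-membered ring of C1, N9, O2, C6 and C5. C5-C6 drops to a single bond. C1-N9, triple on the left-hand side, is double on the right-hand side, and the formal charges are gone. The one group that is changed is a methoxy group in the methoxy member and a chlorine atom in the chloro member. On both sides of each reaction it sits directly on C6, an atom whose bonds change: on an alkene carbon at the left, on the ring carbon bonded to O2 at the right.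

One definition serves both members: right-hand side less left-hand side, taken between the separate, relaxed molecules of the two sides; reaction energies are ranked with their signs, the more negative being the lower, and not ranked at 1.0 kcal/mol or less apart; the structures of reactants and products were optimised once, at B3LYP-D3(BJ)/def2-SVP, and both levels use them; what is compared throughout is the electronic reaction energy in the gas phase. At B3LYP-D3(BJ)/def2-SVP the methoxy member shows a reaction energy of -54.6 kcal/mol, the chloro member one of -49.2 kcal/mol: the methoxy member is lower in reaction energy by 5.4 kcal/mol. The methoxy member's reaction energy at B3LYP-D3(BJ)/def2-TZVP amounts to -49.4 kcal/mol, the chloro member's to -44.6 kcal/mol; the difference comes to 4.8 kcal/mol, and the lower value belongs to the methoxy member. The difference, the chloro member's reaction energy less the methoxy member's, is itself a reaction energy: that of a formal exchange, the chloro member's reaction run forwards and the methoxy member's run backwards. The shifts from B3LYP-D3(BJ)/def2-SVP to B3LYP-D3(BJ)/def2-TZVP are +5.2 kcal/mol (the methoxy member) and +4.6 kcal/mol (the chloro member); the difference between the two changes by 0.6 kcal/mol, from +5.4 kcal/mol to +4.8 kcal/mol. For 865 pairs from 961 reactions of the class, one reaction energy shifts by 4.4 kcal/mol and a pair's difference by 0.5 kcal/mol (median sizes); in eight pairs out of ten the difference changes by 0.9 kcal/mol at most; for the 624 pairs that can be ranked at B3LYP-D3(BJ)/def2-SVP, the ranking at B3LYP-D3(BJ)/def2-TZVP is the same in 541, reversed in none and too close to call in 83; this pair is part of that count. In the case of one more pair from this class, carry the difference at B3LYP-D3(BJ)/def2-SVP over unchanged; eight times out of ten the difference at B3LYP-D3(BJ)/def2-TZVP lies within 0.9 kcal/mol of that; the ranking is kept in 541 of 624 ranked pairs; the 0.5 kcal/mol of a difference compares with 4.4 kcal/mol for a reaction energy on its own: at least double; agreement between the two settings is counted; the accuracy of either level is a separate matter. Held against that rule, this pair's difference changes by 0.6 kcal/mol, within the rule's 0.9 kcal/mol; at B3LYP-D3(BJ)/def2-SVP as at B3LYP-D3(BJ)/def2-TZVP, the lower reaction energy belongs to the methoxy member.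

How often such an estimate holds was counted on some computed cases of the class; for further cases it may hold less often.

The reaction energies are better taken from ωB97M-V/def2-TZVP, which on the same geometries gives -62.1 kcal/mol for the methoxy member and -56.4 kcal/mol for the chloro member.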